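The reactant side holds one molecule, `C=[C:9](C/C=C\N)[C:7](O)(O)[OH:2]`: a carbon bearing three hydroxyl groups is attached to the inner carbon of a terminal alkene, which also carries a methylene group leading to a cis alkene with an amino end. The product side holds `O[C:7](O)=[O:2]` and `C=[CH:9]C/C=C\N`. As drawn, C9-H2 forms, while O2-H2 and C7-C9 break, and the reacting atoms make a ring of four atoms at the transition state. In the calculation, at the product end of the path the product molecules lie side by side in one complex.

In e, and in the order reactant end of the path, transition state, product end, the named atoms bear these IAO charges, at B3LYP-D3(BJ)/def2-SVP: H2 0.34, 0.32, 0.14; O2 -0.55, -0.62, -0.52; C7 0.57, 0.68, 0.67; C9 -0.01, -0.23, -0.11. C9 is the substituted alkene carbon, placed between the terminal methylene group, the chain methylene group and the trihydroxy carbon; C9 is more negative at the transition state than at either end of the path: by 0.22 e than at the reactant end, by 0.12 e than at the product end. C7 is the carbon that carries the three hydroxyl oxygens and ends as the carbonyl carbon of the acid; on the way to the transition state C7 has become more positive by 0.11 e: the largest such shift among the named atoms. Summed without regard to sign, the charge on the named atoms is larger at the transition state than at either end of the path.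

Bond by bond, the Wiberg order (IAO basis, at B3LYP-D3(BJ)/def2-SVP) at the reactant end of the path, the transition state, the product end: C9-H2 0.00, 0.34, 0.94; O2-H2 0.85, 0.36, 0.00; C7-C9 0.94, 0.36, 0.00; C7-O2 0.95, 1.17, 1.69. C7-C9 joins the trihydroxy carbon to the alkene, and C9-H2 puts the hydroxyl hydrogen on that same alkene carbon; at the transition state C7-C9, which breaks, has gone through 62% of its change in bond order, the most among the bonds that form or break, and C9-H2, which forms, through 36%, the least. The Wiberg orders of an atom's own changing bonds, summed at the reactant end of the path, then at the transition state, then at the product end: C9 (C9-H2 and C7-C9): 0.94, 0.70, 0.94, with its lowest value at the transition state; C7 (C7-C9 and C7-O2): 1.89, 1.53, 1.69, with its lowest value at the transition state. Where a labelled atom with two or more changing bonds is more negative at the transition state than at either end of the path, the sum of these bonds' orders is lowest at the transition state, by 0.10 or more against both ends, in 95 of every 100 such atoms in the steps computed for this set as this one was, neither lowest nor highest by that much in 5, and highest in 0; C9 belongs to the 95 with the lowest sum at the transition state. For the passage of H2 from the hydroxyl oxygen O2 to the alkene carbon through the ring of four atoms, the calculation gives a barrier of 72.8 kcal/mol in electronic energy above the minimum at the reactant end of the path at ωB97M-V/def2-TZVP//B3LYP-D3(BJ)/def2-SVP in the gas phase.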